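`[CH2:9]=[N+:3]=[N-:5].C[C:2]([N+](=O)[O-])=[CH2:4]>>C[C@@:2]1([N+](=O)[O-])[CH2:9][N:3]=[N:5][CH2:4]1`

`[CH2:9]=[N+:3]=[N-:5].CCO[C:2](C)=[CH2:4]>>CCO[C@:2]1(C)[CH2:9][N:3]=[N:5][CH2:4]1`

Read from left to right, both reactions drawn here are of one class: each is a 1,3-dipolar cycloaddition of a diazo compound to an alkene.

The single change between the two structures is the group on C2: a nitro group, bonded through nitrogen, in the nitro member and an ethoxy group, bonded through oxygen, in the ethoxy member. In both members diazomethane, with the chain C9-N3-N5, meets an alkene whose C2 also bears a methyl group and whose C4 is a terminal methylene. Two bonds form, C9-C2 and N5-C4, and none breaks as drawn. In the same step, C2-C4 drops to a single bond, and so does C9-N3. The varied group sits directly on a reacting atom, C2, which gains the new bond to C9. Each product is a pyrazoline, a ring of five atoms running C2, C9, N3, N5, C4, with a double bond between N3 and N5. In that ring, C2 carries the methyl group and the nitro group in the nitro member, the methyl group and the ethoxy group in the ethoxy member.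

No structure is optimised anew for the other kind of energy: geometries and harmonic frequencies are those of B3LYP-D3(BJ)/def2-SVP; which barrier is the lower is said only for gaps over 1.0 kcal/mol; the zero of both barriers is the separated molecules; the level and the medium stay the same throughout: B3LYP-D3(BJ)/def2-SVP, in the gas phase; 298.15 K and 1 atm, ideal gas, are the conditions of the free energies; from two separated molecules a barrier in free energy also counts the free motion that is lost when the two move as one at the saddle point, which the electronic energy leaves out. The barriers in electronic energy are 9.6 kcal/mol for the nitro member and 20.3 kcal/mol for the ethoxy member; the gap is 10.7 kcal/mol, and the lower barrier is the nitro member's. In free energy, the nitro member has a barrier of 23.7 kcal/mol and the ethoxy member one of 33.5 kcal/mol; between the two lies a gap of 9.8 kcal/mol, the nitro member being the lower. Between electronic energy and free energy the two barriers move by +14.1 kcal/mol (the nitro member) and +13.2 kcal/mol (the ethoxy member); the ethoxy member's barrier less the nitro member's makes a gap of +10.7 kcal/mol before the change and of +9.8 kcal/mol after, a move of 0.9 kcal/mol. Over 122 counted pairs, made of 139 reactions of this class, a gap moves by 0.5 kcal/mol in the median where a barrier moves by 13.7 kcal/mol (sizes alone), and by 1.0 kcal/mol or less in eight pairs of ten; the order that is called in electronic energy, in 102 pairs, stands in free energy in 99, is turned round in none and is too close to call in 3; the count takes in this pair too. For a further pair of this class, the gap in free energy is estimated as the gap in electronic energy, plus or minus 1.0 kcal/mol in eight cases of ten; the barriers themselves move at least twice as far: 13.7 kcal/mol in the median against 0.5 kcal/mol; none of these numbers says how accurate the harmonic treatment is. Worked on this pair: a move of 0.9 kcal/mol, within the allowance of 1.0 kcal/mol; the order of the two holds, with the nitro member the lower in electronic energy as in free energy.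

How often such an estimate holds was counted on some computed cases of the class; for further cases it may hold less often.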